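Question: for the cycloaddition `FC(F)(F)[C:4]([CH:9]=[CH2:3])=[CH2:5].C[C:2]([N+](=O)[O-])=[CH2:6]>>C[C@:2]1([N+](=O)[O-])[CH2:5][C:4](C(F)(F)F)=[CH:9][CH2:3][CH2:6]1`, how does the computed barrier differ among the levels applied to it?

Answer. Two bonds have to be made: C3-C6 forms and C5-C2 forms. No bond is broken outright. Of the double bonds as drawn, C3-C9 drops to a single bond, C4-C5 drops to a single bond and C6-C2 drops to a single bond, while C9-C4 rises to a double bond. The four-carbon partner is `[CH2:3]=[CH:9][C:4](=[CH2:5])C(F)(F)F`, with the trifluoromethyl group on C4; the two-carbon partner is `[CH2:6]=[C:2](C)[N+](=O)[O-]`, with the methyl group and the nitro group on C2. The product `C[C@@:2]1([N+](=O)[O-])[CH2:6][CH2:3][CH:9]=[C:4](C(F)(F)F)[CH2:5]1` is a cyclohexene in which C2 has become a stereocentre. At the saddle point the reacting atoms form a ring of six atoms, and the approach is exo.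

The saddle point and the minima on both sides were optimised at B3LYP-D3(BJ)/def2-SVP in the gas phase. Each of the other levels is a single point on those geometries. Two things are open. What does going from the geometry's own level to each of the others do to the barrier? And how high is the barrier at each of them?

An energy needs its convention stated: barriers are counted from the separated molecules; unless something else is named they are given in electronic energy, in the gas phase, at B3LYP-D3(BJ)/def2-SVP.

The shifts are taken in turn, the level that keeps the basis set at the head of the list. In electronic energy in the gas phase, the change from B3LYP-D3(BJ)/def2-SVP to PBE0-D3(BJ)/def2-SVP//B3LYP-D3(BJ)/def2-SVP lowers the barrier, counted from the separated molecules, by 1.5 kcal/mol. Next is the level with the other basis set: in electronic energy in the gas phase, the change from B3LYP-D3(BJ)/def2-SVP to ωB97M-V/def2-TZVP//B3LYP-D3(BJ)/def2-SVP raises the barrier, counted from the separated molecules, by 7.6 kcal/mol.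

Now the barriers themselves, in the same order of levels. The geometry's own level yields an 8.4 kcal/mol barrier in electronic energy above the separated molecules at B3LYP-D3(BJ)/def2-SVP in the gas phase. The single point that keeps the basis set has a 6.8 kcal/mol barrier in electronic energy above the separated molecules at PBE0-D3(BJ)/def2-SVP//B3LYP-D3(BJ)/def2-SVP in the gas phase. For the remaining level the calculation finds a 16.0 kcal/mol barrier in electronic energy above the separated molecules at ωB97M-V/def2-TZVP//B3LYP-D3(BJ)/def2-SVP in the gas phase.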